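A: The bonds to watch in `C[C:3](=[O:9])[N:4](c1ccc(Cl)cc1)[SiH3:5]>>C/[C:3]([O:9][SiH3:5])=[N:4]\c1ccc(Cl)cc1` are Si5-O9, which forms, and Si5-N4, which breaks. In the same step, N4-C3 rises to a double bond and C3-O9 drops to a single bond.
B: As drawn, from left to right, this step is a 1,3-shift of a silyl group from nitrogen to oxygen.
A: The silyl group leaves nitrogen and ends on the carbonyl oxygen, while the chlorine on the aryl ring stays where it is.
B: Then what is open? How high is the saddle point between the two ends, and what does "the barrier" mean once the kind of energy changes?
A: Start with the terms: the level is ωB97M-V/def2-TZVP//B3LYP-D3(BJ)/def2-SVP in the gas phase and the energies are given in electronic energy, unless something else is named; a barrier is counted from the reactant at its lowest located minimum. With those terms in place, the saddle point stands at a barrier of 10.7 kcal/mol in electronic energy above the reactant at its lowest located minimum at ωB97M-V/def2-TZVP//B3LYP-D3(BJ)/def2-SVP in the gas phase.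
B: That is the bare electronic energy. What comes next?
A: Zero-point energy is the vibrational energy that a molecule keeps even in its lowest state. Including it, the calculation arrives at a barrier of 10.7 kcal/mol in electronic energy with zero-point energy above the reactant at its lowest located minimum at ωB97M-V/def2-TZVP//B3LYP-D3(BJ)/def2-SVP in the gas phase.
B: And enthalpy?
A: For enthalpy, the saddle point stands at a barrier of 10.1 kcal/mol in enthalpy above the reactant at its lowest located minimum at ωB97M-V/def2-TZVP//B3LYP-D3(BJ)/def2-SVP in the gas phase.
B: Free energy?
A: Here the climb comes out as a barrier of 11.8 kcal/mol in free energy (harmonic, 1 atm) above the reactant at its lowest located minimum at ωB97M-V/def2-TZVP//B3LYP-D3(BJ)/def2-SVP in the gas phase. Going from electronic energy to free energy (harmonic, 1 atm) at B3LYP-D3(BJ)/def2-SVP in the gas phase raises the barrier, counted from the reactant at its lowest located minimum, by 1.1 kcal/mol.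
B: Does the treatment of low modes touch that number?
A: With those modes handled differently, the saddle point carries a barrier of 11.3 kcal/mol in free energy (low modes after Grimme, 1 atm) above the reactant at its lowest located minimum at ωB97M-V/def2-TZVP//B3LYP-D3(BJ)/def2-SVP in the gas phase.
B: And the standard state?
A: Moved to the other standard state, the harmonic treatment gives a barrier of 11.8 kcal/mol in free energy (harmonic, 1 M) above the reactant at its lowest located minimum at ωB97M-V/def2-TZVP//B3LYP-D3(BJ)/def2-SVP in the gas phase. The low-mode treatment at that same standard state gives a barrier of 11.3 kcal/mol in free energy (low modes after Grimme, 1 M) above the reactant at its lowest located minimum at ωB97M-V/def2-TZVP//B3LYP-D3(BJ)/def2-SVP in the gas phase.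
B: From where else can a count begin?
A: The path has a minimum at its reactant end, a starting point of its own, and that count gives a barrier of 10.7 kcal/mol in electronic energy above the minimum at the reactant end of the path at ωB97M-V/def2-TZVP//B3LYP-D3(BJ)/def2-SVP in the gas phase.
B: Where does the step lead?
A: The path ends with a reaction energy in electronic energy between the minima at the two ends of the path at B3LYP-D3(BJ)/def2-SVP in the gas phase that comes to 2.6 kcal/mol. The step also has a reaction energy in electronic energy between the minima at the two ends of the path at ωB97M-V/def2-TZVP//B3LYP-D3(BJ)/def2-SVP in the gas phase that comes to 1.2 kcal/mol.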